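Stand with me at the reactant end of the path, where every bond is still as drawn. What is going to happen to this molecule? Here is the change as a whole: `C[S@@:3]([CH2:1][C:9](c1ccncc1)=[CH2:2])=[O:8]>>C[S:3][O:8][CH2:2][C:9](c1ccncc1)=[CH2:1]`. The step drawn here, read from left to right, is a [2,3]-sigmatropic rearrangement of an allylic sulfoxide or selenoxide (the Mislow-Evans type).

What do you have on the left? The reactant is `[CH2:2]=[C:9]([CH2:1][S@:3](C)=[O:8])c1ccncc1`, a sulfoxide whose sulfur, S3, carries a methyl group, the oxygen O8 and the methylene carbon C1. C1 is joined to C9, and C9 is joined by a double bond to the terminal methylene carbon C2. So the chain of reacting atoms runs from O8 over S3, C1 and C9 to C2.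

What else stands at those atoms? C9 bears a pyridine ring, a six-membered ring with one nitrogen, bonded through the ring carbon opposite that nitrogen. The methyl group stands on S3 and stays there through the step. C1 and C2 each bear two hydrogens and no other substituent. O8 is bonded to S3 and to nothing else.

Now look at the right-hand side, the product `[CH2:1]=[C:9]([CH2:2][O:8][S:3]C)c1ccncc1`. Which bonds have to change to get there? One bond forms: C2-O8 is the new bond, joining the oxygen to the other methylene end. One bond breaks: C1-S3 is lost, and the sulfur parts from that methylene carbon. Three others change their order. C9-C1 rises to a double bond. C2-C9 drops to a single bond. S3-O8 drops to a single bond.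

What is S3 bonded to in the product? To its methyl group and to O8, and O8 in turn to C2. Watch the labels here: C2, the terminal carbon of the double bond on the left, is the methylene carbon bonded to oxygen on the right, and C1, bonded to sulfur on the left, is the terminal carbon of the double bond on the right. C9 bears the pyridine ring on both sides. At the saddle point the reacting atoms C1, C9, C2, O8 and S3 form a ring of five atoms.

Energies are electronic, at B3LYP-D3(BJ)/def2-SVP in the gas phase, counted from the minimum at the reactant end of the path; how far a bond has come means the share made of its change in Wiberg bond order between the path's two ends. 11.9 kcal/mol up to the saddle point, -10.7 kcal/mol from end to end of the path. The saddle point in numbers: C2-O8 2.05 Å (bond order 0.37) and C1-S3 2.44 Å (bond order 0.39). The 43 steps of its class, computed alike, have a median of 45% for how far the two forming and breaking bonds have come at the saddle point, and eight of ten lie between 39% and 48%; here it is 45% on the mean: this step lies inside that span. Cut in two at their median reaction energy, -10.6 kcal/mol, these steps part so: the more downhill half has its saddle points at a median of 42%, the other half at 47%: in this class the bonds have come less far at the saddle points of the more downhill steps; this step is of the more downhill half. Its class beside two others computed alike, in the order of their median reaction energies; each gives that median and the median of how far the bonds have come at the saddle points: a 1,3-dipolar cycloaddition of an azide to an alkyne, 153 steps: -66.5 kcal/mol, 22%; this step's class, 43 steps: -10.6 kcal/mol, 45%; a loss of dihydrogen from a five-membered ring (a 1,4-elimination across the ring), 159 steps: +9.0 kcal/mol, 47%. On a next step of this step's class allow for 6 points to either side of the class's median: eight of ten or more of its steps lie within that; less far the more downhill that next step is. A basis as small as def2-SVP describes oxidised sulfur poorly. On the same geometries the more reliable ωB97M-V/def2-TZVP gives this step a barrier of 24.3 kcal/mol and a reaction energy of +0.4 kcal/mol. At ωB97M-V/def2-TZVP the median reaction energy for this step's class would be about -2 kcal/mol in place of -10.6 kcal/mol. In solution an allylic sulfoxide is as a rule more stable than its sulfenate, so that rearrangement usually runs slightly uphill.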